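Two bonds are at stake in `O=[S@@:3](c1ncco1)[O:5][CH2:6][CH:1]=[CH2:9]>>O=[S@:3](c1ncco1)([CH2:9][CH:1]=[CH2:6])=[O:5]`: C9-S3 forms and C6-O5 breaks. The step drawn here, read from left to right, is a [2,3] rearrangement of an allyl sulfinate to an allyl sulfone. S3 carries an oxazole ring and a doubly bonded oxygen on both sides of the arrow, and neither is touched. On the left S3 holds O5 by a single bond, O5 holds C6, and the three-carbon chain runs from C6 through C1 to the terminal C9, with its double bond between C1 and C9. On the right the chain hangs from S3 through C9. O5-S3 rises to a double bond, C9-C1 drops to a single bond and C1-C6 rises to a double bond. At the saddle point the reacting atoms S3, O5, C6, C1 and C9 form a ring of five atoms.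

The saddle point and the minima on both sides were optimised at B3LYP-D3(BJ)/def2-SVP in the gas phase, and every other level in this account is a single point on those structures. How high does this saddle point lie, and what number does each level put on it? On which side of zero does the reaction energy come out at each level?

Unless something else is named, barriers are counted from the reactant at its lowest located minimum and given in electronic energy, in the gas phase, at B3LYP-D3(BJ)/def2-SVP. The optimisation's own level gives this step a barrier that comes to 38.2 kcal/mol above the reactant at its lowest located minimum, in electronic energy at B3LYP-D3(BJ)/def2-SVP in the gas phase. The first single point keeps the functional of the optimisation and exchanges the basis set, and it yields a barrier that comes to 31.4 kcal/mol above the reactant at its lowest located minimum, in electronic energy at B3LYP-D3(BJ)/def2-TZVP//B3LYP-D3(BJ)/def2-SVP in the gas phase. The second exchanges the functional and keeps the basis set of the optimisation, and it yields a barrier that comes to 39.4 kcal/mol above the reactant at its lowest located minimum, in electronic energy at PBE0-D3(BJ)/def2-SVP//B3LYP-D3(BJ)/def2-SVP in the gas phase. The third combines the exchanged functional with the exchanged basis set, for a barrier that comes to 33.0 kcal/mol above the reactant at its lowest located minimum, in electronic energy at PBE0-D3(BJ)/def2-TZVP//B3LYP-D3(BJ)/def2-SVP in the gas phase. The fourth brings in a further functional on the exchanged basis set, for a barrier that comes to 39.1 kcal/mol above the reactant at its lowest located minimum, in electronic energy at ωB97M-V/def2-TZVP//B3LYP-D3(BJ)/def2-SVP in the gas phase.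

Now the reaction energies, in the same order of levels. The optimisation's own level has a 5.2 kcal/mol reaction energy between the reactant and the product, each at its lowest located minimum, in electronic energy at B3LYP-D3(BJ)/def2-SVP in the gas phase. The first single point has a -8.8 kcal/mol reaction energy between the reactant and the product, each at its lowest located minimum, in electronic energy at B3LYP-D3(BJ)/def2-TZVP//B3LYP-D3(BJ)/def2-SVP in the gas phase, and the second has a 1.1 kcal/mol reaction energy between the reactant and the product, each at its lowest located minimum, in electronic energy at PBE0-D3(BJ)/def2-SVP//B3LYP-D3(BJ)/def2-SVP in the gas phase. The third has a -12.2 kcal/mol reaction energy between the reactant and the product, each at its lowest located minimum, in electronic energy at PBE0-D3(BJ)/def2-TZVP//B3LYP-D3(BJ)/def2-SVP in the gas phase, and the fourth has a -8.6 kcal/mol reaction energy between the reactant and the product, each at its lowest located minimum, in electronic energy at ωB97M-V/def2-TZVP//B3LYP-D3(BJ)/def2-SVP in the gas phase.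

Each single point can now be set against the level of the optimisation, with the barrier as the quantity in question. How far does each lie from the number at that level, and in which direction? Beginning with the exchanged basis set, from B3LYP-D3(BJ)/def2-SVP to B3LYP-D3(BJ)/def2-TZVP//B3LYP-D3(BJ)/def2-SVP the barrier, counted from the reactant at its lowest located minimum, falls by 6.8 kcal/mol; both barriers are in electronic energy in the gas phase. For the exchanged functional, from B3LYP-D3(BJ)/def2-SVP to PBE0-D3(BJ)/def2-SVP//B3LYP-D3(BJ)/def2-SVP the barrier, counted from the reactant at its lowest located minimum, rises by 1.2 kcal/mol; both barriers are in electronic energy in the gas phase. With both exchanged, from B3LYP-D3(BJ)/def2-SVP to PBE0-D3(BJ)/def2-TZVP//B3LYP-D3(BJ)/def2-SVP the barrier, counted from the reactant at its lowest located minimum, falls by 5.2 kcal/mol; both barriers are in electronic energy in the gas phase. For the further functional, from B3LYP-D3(BJ)/def2-SVP to ωB97M-V/def2-TZVP//B3LYP-D3(BJ)/def2-SVP the barrier, counted from the reactant at its lowest located minimum, moves by 0.9 kcal/mol: the two values count as about the same; both barriers are in electronic energy in the gas phase.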